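Which groups sit on or next to the reacting atoms? The reaction as drawn is `CC[N+:7](=[CH2:2])[O-:1].C[C:3]#[C:9]C1OCCO1>>CC[N:7]1[CH2:2][C:9](C2OCCO2)=[C:3](C)[O:1]1`.

As drawn, from left to right, this step is a 1,3-dipolar cycloaddition of a nitrone to an alkyne.

In the nitrone, C2 is a methylene end, double-bonded to N7. N7 carries an ethyl group and the formal positive charge, and its other neighbour, O1, carries the formal negative charge. In the alkyne, the triple bond C9-C3 has a methyl group on C3. C9 bears a dioxolane ring, joined through the ring carbon that stands between the two ring oxygens.

Which atoms meet? Two bonds form: C2-C9 joins the methylene end of the nitrone to the alkyne carbon with the dioxolane ring, and O1-C3 joins the nitrone oxygen to the alkyne carbon with the methyl group.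

What is new in the product? A five-membered ring of N7, C2, C9, C3 and O1 now stands, and both formal charges are gone. C2-N7 drops to a single bond, and C9-C3 is a double bond within the ring.

Geometries from B3LYP-D3(BJ)/def2-SVP; on them electronic energies in the gas phase, barriers from the complex of the two partners. At M06-2X/def2-TZVP this step's barrier is 19.3 kcal/mol, at ωB97M-V/def2-TZVP 18.2 kcal/mol: a move by -1.1 kcal/mol. The moves of 55 steps computed alike in its class have the median -1.4 kcal/mol; eight of ten of those steps lie between -2.1 kcal/mol and -1.0 kcal/mol: this step lies inside that span. Add the class's median to a barrier at M06-2X/def2-TZVP: in eight of ten or more of these steps the sum lay within 0.7 kcal/mol of the barrier at ωB97M-V/def2-TZVP; on a next step of the class allow for as much. Taken as it is, this step's barrier at M06-2X/def2-TZVP misses the one at ωB97M-V/def2-TZVP by 1.1 kcal/mol; the sum comes to 17.9 kcal/mol with the median, 0.3 kcal/mol away: within the allowance. This step belongs to the 55 steps counted.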